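`CCO[C@:6]1(C)[C:1](=O)[CH:7]=[C:9]1C`

Notes on this one, to reread later. Go round the four-membered ring atom by atom. C1 is the carbonyl carbon, with its oxygen outside the ring. C6, bonded to C1, is a saturated quaternary carbon and the stereocentre of the molecule; it bears an ethoxy group and a methyl group. C9, the next ring atom from C6, bears a second methyl group and is doubly bonded to C7. C7 carries the one ring hydrogen and closes the ring through its single bond to C1. So the carbonyl carbon has C6 on one side and C7 on the other, and the oxygen of the ethoxy group sits directly on a ring carbon next to it.

Written out with labels, the step is `CCO[C@:6]1(C)[C:1](=O)[CH:7]=[C:9]1C>>CCO/[C:6](C)=[C:9](\C)[CH:7]=[C:1]=O`.

As drawn, from left to right, this step is an electrocyclic ring opening of a cyclobutenone to a vinylketene.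

Now read the two sides against each other. C1-C6 breaks, and it is the only bond that does; no new bond forms between atoms that were apart. C1-C7 rises to a double bond, C9-C6 rises to a double bond, and C7-C9 drops to a single bond. The carbonyl oxygen stays on C1, and the ethoxy group and both methyl groups stay on their carbons. So the four ring atoms become an open chain running C6, C9, C7, C1, with the oxygen on the C1 terminus.

What would one expect from the structures alone? The forecaster reasoned that the ethoxy group on C6 would rotate outward during the twist of the opening. It reasoned that the oxygen lone pair would then ease the cleavage of C1-C6. The forecaster expected the barrier to lie somewhat below that of a bare cyclobutenone. The forecaster assumed that the energy change of the opening would be balanced, and that the transition state should then sit near the middle of the path. One bond cleavage coupled to the shift of electrons should make for a smooth single stage with no intermediate.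

Now the path itself, starting from the reactant end. Barriers are counted from the minimum at the reactant end of the path; unless something else is named they are given in electronic energy, in the gas phase, at B3LYP-D3(BJ)/def2-SVP. Bond orders are Wiberg bond orders in the IAO basis and charges are IAO charges.

The bond to read along the way is C1-C6, the one that breaks. 23% into the stretch of the path in which the bonds change, the electronic energy at B3LYP-D3(BJ)/def2-SVP in the gas phase stands at 14.5 kcal/mol above the minimum at the reactant end of the path; C1-C6 is 1.75 Å long (bond order 0.75).

Where is the top of the climb? The transition state comes at 54% of the stretch of the path in which the bonds change.

How high does it stand? The calculation gives a barrier in electronic energy above the minimum at the reactant end of the path at B3LYP-D3(BJ)/def2-SVP in the gas phase that comes to 24.4 kcal/mol. Right beside it goes a barrier in electronic energy above the minimum at the reactant end of the path at ωB97M-V/def2-TZVP//B3LYP-D3(BJ)/def2-SVP in the gas phase that comes to 28.0 kcal/mol. On the height of the climb, the blind forecast of 27.0 kcal/mol for the barrier in electronic energy above the minimum at the reactant end of the path at B3LYP-D3(BJ)/def2-SVP in the gas phase came out 2.6 kcal/mol too high.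

And the breaking bond, how does its change sit on the same scale? C1-C6 is half changed at 49% of the stretch of the path in which the bonds change. The blind forecast that the transition state would be central holds: judged by how far the bond changes have come, the transition state is central.

Now the shape of the whole profile. The forecast that the path would run in one stage holds: the path has a single stage.

Beyond the saddle point the molecule deserves one more look. C1-C6 is again the bond to read, with the energy beside it. 77% into the stretch of the path in which the bonds change, the electronic energy at B3LYP-D3(BJ)/def2-SVP in the gas phase stands at 19.4 kcal/mol above the minimum at the reactant end of the path; C1-C6 is 2.39 Å long (bond order 0.15). At 77% of that stretch the path is not yet at its end: the energy there lies 20.4 kcal/mol above the minimum at the product end of the path. The step has a reaction energy in electronic energy between the minima at the two ends of the path at B3LYP-D3(BJ)/def2-SVP in the gas phase that comes to -1.0 kcal/mol.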